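Two bonds have to be made and none has to be broken in `[CH:4]#[N+:5][CH2-:9].C[C:1]#[C:7]c1ccc(F)cc1>>C[C:1]1=[C:7](c2ccc(F)cc2)[CH2:9][N:5]=[CH:4]1`: C4-C1 and C9-C7 are the new bonds. The three-atom partner is a chain of C4, N5 and C9. C4 carries one hydrogen and is joined to N5 by a triple bond, N5 bears the positive formal charge, and C9, a methylene end, bears the negative one. The other partner is the alkyne, whose triple bond C1-C7 links a carbon with a methyl group, C1, to a carbon with a fluorophenyl group, C7. The new bonds join the two ends of the chain to the two carbons of the alkyne: C4 to C1, and C9 to C7. The step drawn here, read from left to right, is a 1,3-dipolar cycloaddition of a nitrile ylide to an alkyne. The drawn product holds a five-membered ring with one nitrogen atom. Its ring atoms run C1, C7, C9, N5, C4 and back to C1, with the methyl group still on C1 and the fluorophenyl group still on C7. C1-C7 and C4-N5 are drawn there as double bonds, and neither N5 nor C9 carries a formal charge any more. The path of this step can now be followed from the two partners to the ring. What the structures leave open is the energy of the climb and the place of its summit. Unless something else is named, an energy here is an electronic energy at B3LYP-D3(BJ)/def2-SVP in the gas phase, and a barrier is counted from the complex of the two partners. Bond orders are Wiberg bond orders in the IAO basis. Along the path the bonds change in one stage. Where does the transition state lie? The transition state comes at 27% of the stretch of the path in which the bonds change. The pairs to look at there are C4 with C1 and C9 with C7. 27% into the stretch of the path in which the bonds change, the electronic energy at B3LYP-D3(BJ)/def2-SVP in the gas phase stands at 13.3 kcal/mol above the complex of the two partners; C4-C1 is 2.35 Å long (bond order 0.25), C9-C7 is 2.51 Å long (0.19). How high is this summit? This step has a barrier in electronic energy above the complex of the two partners at B3LYP-D3(BJ)/def2-SVP in the gas phase that comes to 13.3 kcal/mol. Beside it stands a barrier in electronic energy above the complex of the two partners at ωB97M-V/def2-TZVP//B3LYP-D3(BJ)/def2-SVP in the gas phase that comes to 14.6 kcal/mol. How far have the bond changes come at the transition state? Judged by how far the bond changes have come at the transition state, 20% on average (under 40% early, over 60% late), the transition state is early; the per cent of the stretch says where it lies on the way, which is another measure. The same two pairs, C4 with C1 and C9 with C7, come up again at the next point of the path. 73% into the stretch of the path in which the bonds change, the electronic energy at B3LYP-D3(BJ)/def2-SVP in the gas phase stands at 29.7 kcal/mol below the complex of the two partners; C4-C1 is 1.77 Å long (bond order 0.87), C9-C7 is 1.98 Å long (0.76). At 73% of that stretch the path is not yet at its end: the energy there lies 55.0 kcal/mol above the minimum at the product end of the path. The whole path has a reaction energy in electronic energy between the minima at the two ends of the path at B3LYP-D3(BJ)/def2-SVP in the gas phase that comes to -84.7 kcal/mol.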